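`C/[CH:8]=[CH:5]\C.C[C:3](N)=[O:2]`

Two bonds have to be made here, C3-C8 and O2-C5, and a careful reader asks at once what is paid for them. The alkene `C/[CH:8]=[CH:5]\C` brings C5 and C8; the amide `C[C:3](N)=[O:2]` brings C3 and O2. In the drawn product `C[C@@:3]1(N)[O:2][C@@H:5](C)[C@H:8]1C` the bond C5-C8 drops to a single bond, and C3-O2 drops to a single bond as well. No bond is cut outright. At the saddle point the reacting atoms C3, O2, C5 and C8 form a ring of four atoms.

What has to be known before any height can be quoted? A barrier is a number at some level, counted from some starting point. The convention of this text is as follows: the level is B3LYP-D3(BJ)/def2-SVP in the gas phase and the energies are given in electronic energy, unless something else is named; a barrier is counted from the separated molecules. All structures, the saddle point and the minima on both sides, were optimised there; every other level named below is a single point on those structures.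

How high is the climb at the geometry's own level? The optimisation yields a 58.8 kcal/mol barrier in electronic energy above the separated molecules at B3LYP-D3(BJ)/def2-SVP in the gas phase.

What does the same hybrid say when its dispersion term is left off and the basis set is kept? The single points give a 66.2 kcal/mol barrier in electronic energy above the separated molecules at B3LYP/def2-SVP//B3LYP-D3(BJ)/def2-SVP in the gas phase. As for the difference, in electronic energy in the gas phase, the change from B3LYP-D3(BJ)/def2-SVP to B3LYP/def2-SVP//B3LYP-D3(BJ)/def2-SVP raises the barrier, counted from the separated molecules, by 7.3 kcal/mol.

Next the sceptic asks about a different level with a triple-zeta basis set. How high does the saddle point stand there? The answer is a 62.9 kcal/mol barrier in electronic energy above the separated molecules at M06-2X/def2-TZVP//B3LYP-D3(BJ)/def2-SVP in the gas phase. Set against the geometry's own level, in electronic energy in the gas phase, the change from B3LYP-D3(BJ)/def2-SVP to M06-2X/def2-TZVP//B3LYP-D3(BJ)/def2-SVP raises the barrier, counted from the separated molecules, by 4.1 kcal/mol.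

One level remains, again with the triple-zeta basis set. What does it make of these same structures? It returns a 61.8 kcal/mol barrier in electronic energy above the separated molecules at ωB97M-V/def2-TZVP//B3LYP-D3(BJ)/def2-SVP in the gas phase. How does that stand against the starting value? Here, in electronic energy in the gas phase, the change from B3LYP-D3(BJ)/def2-SVP to ωB97M-V/def2-TZVP//B3LYP-D3(BJ)/def2-SVP raises the barrier, counted from the separated molecules, by 3.0 kcal/mol.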